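I start with what is drawn. The reactant is `C=NOCOC`, with labels `C[O:3][CH2:7][O:2][N:5]=[CH2:8]`. O3 bears a methyl group and is bonded to the methylene carbon C7. C7 sits between two oxygens, O3 and O2. O2 is bonded to N5, and N5 is doubly bonded to the terminal methylene carbon C8. I read the chain as O3, C7, O2, N5, C8. That is five atoms, and the reacting atoms form a ring of five at the transition state.

Now the product, `C[O:3][CH2:8]/[N:5]=[O+:2]\[CH2-:7]`. The methoxy oxygen has moved. C8-O3 forms. C7-O3 breaks. C7 is drawn with a negative formal charge, next to O2, which is drawn with a positive one. The whole change is `C[O:3][CH2:7][O:2][N:5]=[CH2:8]>>C[O:3][CH2:8]/[N:5]=[O+:2]\[CH2-:7]`.

What would one expect from these structures alone? The forecaster reasoned that O3 would attack C8, mistaking O3 for the only nucleophile in the molecule, though N5 also has a nucleophilic lone pair. It reasoned that O3 would then carry three bonds and a positive charge, and that only then would the bond from O3 to C7 lengthen. The forecaster thought the cleavage would be the costly part, on the mistaken premise that nothing would stabilise the carbanion on C7 (the neighbouring positive O2 and conjugation with the O2-N5 double bond both do). It therefore expected addition of the oxygen as one stage and cleavage as a distinct second one. The forecaster pictured the single transition state close to the charge-separated product. It argued that separating charge without any medium around the molecule should cost a great deal of energy.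

Now I walk the path. I fix my conventions before I look at any value. On energies: unless something else is named, an energy here is an electronic energy at B3LYP-D3(BJ)/def2-SVP in the gas phase, and a barrier is counted from the minimum at the reactant end of the path. On bonds: the bond orders are of Wiberg's kind, in the IAO basis.

I look at O3 near the reactant end. How long are its two contacts, to C8 and to C7? In the calculation, 5% into the stretch of the path in which the bonds change, the electronic energy at B3LYP-D3(BJ)/def2-SVP in the gas phase stands at 27.6 kcal/mol above the minimum at the reactant end of the path; C8-O3 is 2.15 Å long (bond order 0.09), C7-O3 is 1.48 Å long (0.94).

Next I ask where the top of the path stands. The calculation answers that the transition state lies at 65% of the stretch of the path in which the bonds change. At that place, C8-O3 and C7-O3 are about equally far along at the transition state.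

Then I go on to the product end and look at the same two contacts of O3 again. There, 96% into the stretch of the path in which the bonds change, the electronic energy at B3LYP-D3(BJ)/def2-SVP in the gas phase stands at 59.8 kcal/mol above the minimum at the reactant end of the path; C8-O3 is 1.46 Å long (bond order 0.90), C7-O3 is 2.25 Å long (0.12).

Time to settle the four questions. On the sequence of the two bonds at O3: the blind forecast that C8-O3 would change before C7-O3 along the path stays open: the calculation does not settle it. The forecast that the path would run in two stages does not hold: the path has a single stage. As for the place of the saddle point, the forecast that the transition state would be late holds: judged by how far the bond changes have come, the transition state is late.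

What remains is the height. The path itself has a barrier in electronic energy above the minimum at the reactant end of the path at B3LYP-D3(BJ)/def2-SVP in the gas phase that comes to 68.5 kcal/mol. A single-point check on the same geometries yields a barrier in electronic energy above the minimum at the reactant end of the path at ωB97M-V/def2-TZVP//B3LYP-D3(BJ)/def2-SVP in the gas phase that comes to 69.4 kcal/mol. Concerning that height, the blind forecast of 55.0 kcal/mol for the barrier in electronic energy above the minimum at the reactant end of the path at B3LYP-D3(BJ)/def2-SVP in the gas phase came out 13.5 kcal/mol too low.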